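A chlorine atom and a phenyl group stand on neighbouring ring carbons in the reactant of `Cl[C:2]1=[CH:5][CH2:3][N:9]=[N:7][C@@H:6]1c1ccccc1>>Cl/[C:2]([CH:5]=[CH2:3])=[CH:6]\c1ccccc1.[N:9]#[N:7]`. As drawn, from left to right, this step is a retro-Diels-Alder loss of dinitrogen from a 3,6-dihydropyridazine to a diene.

The reactant is a six-membered ring of four carbons and two nitrogens, and two double bonds are drawn in it. Read around the ring, C2 carries the chlorine and is double-bonded to C5, which bears one hydrogen. C5 is joined to C3, a methylene carbon, and C3 is joined to N9. N9 is double-bonded to N7, and neither nitrogen bears a substituent. N7 is joined to C6, which carries the phenyl group and one hydrogen and closes the ring through its single bond to C2. C6 is the one stereocentre drawn. Of the two carbons attached to nitrogen, C3 bears two hydrogens, and C6 bears a hydrogen and the phenyl group. The chlorine stands on C2, next to C6, on a carbon with no bond to nitrogen.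

Two bonds break, C3-N9 and C6-N7, and these are the two links between the nitrogen pair and the carbon chain. N7-N9, a double bond in the ring, is the triple bond of dinitrogen in the product. In the open chain of four carbons, C3-C5 rises to a double bond, C2-C6 rises to a double bond, and C5-C2 drops to a single bond. In the diene `[CH2:3]=[CH:5]/[C:2](Cl)=[CH:6]/c1ccccc1`, C3 is a terminal methylene, C2 bears the chlorine, and C6 bears the phenyl group and its hydrogen, with chlorine and phenyl drawn on the same side of the new C2-C6 double bond.

On geometries from B3LYP-D3(BJ)/def2-SVP throughout: electronic energies in the gas phase, with barriers from the reactant at its lowest located minimum. At B3LYP-D3(BJ)/def2-SVP this step's barrier is 7.5 kcal/mol, at B3LYP-D3(BJ)/def2-TZVP 5.6 kcal/mol: a move by -1.9 kcal/mol. Of its class 326 steps are computed alike: for them that move has a median of -1.7 kcal/mol, and eight of ten lie between -2.0 kcal/mol and -1.2 kcal/mol: this step lies inside that span. A next step of this class computed alike: its barrier at B3LYP-D3(BJ)/def2-SVP plus the class's median, give or take 0.5 kcal/mol, is what to expect at B3LYP-D3(BJ)/def2-TZVP: it held in eight of ten or more of these steps. Tried on this step: 5.8 kcal/mol expected, 5.6 kcal/mol found at B3LYP-D3(BJ)/def2-TZVP: off by 0.2 kcal/mol, inside the allowance.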